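The question is what barrier each of the four computed paths from `C=C(C)/C=C/C` and `C=CC(=O)OC` to a six-membered ring has, and what sets their transition states apart.

All four paths start from the same two molecules, the diene `C[C:9](=[CH2:2])/[CH:5]=[CH:7]/C` and the ester `COC(=O)[CH:6]=[CH2:8]`. The diene ends are C2, a methylene end, and C7, which carries a methyl group. C6 carries the ester group, and C8 is a methylene end. Two bonds form in every path, and the paths differ in which ends meet. Paths 1 and 2 form C2-C8 and C7-C6: `C[C:9](=[CH2:2])/[CH:5]=[CH:7]/C.COC(=O)[CH:6]=[CH2:8]>>COC(=O)[C@H:6]1[C@@H:7](C)[CH:5]=[C:9](C)[CH2:2][CH2:8]1`. Paths 3 and 4 form C2-C6 and C7-C8: `C[C:9](=[CH2:2])/[CH:5]=[CH:7]/C.COC(=O)[CH:6]=[CH2:8]>>COC(=O)[C@@H:6]1[CH2:2][C:9](C)=[CH:5][C@H:7](C)[CH2:8]1`. Within each pairing the two paths differ by name: path 1 and path 3 are endo, path 2 and path 4 are exo. In all four the ester carbonyl group is s-cis to the reacting C6-C8 double bond, and in each the reacting atoms form a ring of six atoms. In every path C9-C5 rises to a double bond, while C2-C9, C5-C7 and C6-C8 drop to a single bond. The products are `COC(=O)[C@@H]1CCC(C)=C[C@@H]1C` from path 1, `COC(=O)[C@@H]1CCC(C)=C[C@H]1C` from path 2, `COC(=O)[C@@H]1CC(C)=C[C@H](C)C1` from path 3 and `COC(=O)[C@H]1CC(C)=C[C@H](C)C1` from path 4.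

How far has each new bond come at each transition state? How high is each barrier? By bond order is meant the Wiberg bond order in the IAO basis, by charge the IAO charge, at B3LYP-D3(BJ)/def2-SVP.

Take the endo form of the C2-C8 pairing: C2-C8 has covered 48% of the way to its product bond order at the transition state of path 1, and C7-C6 has covered 23% of the way to its product bond order. In the exo form of that pairing, C2-C8 has covered 47% of the way to its product bond order at the transition state of path 2, and C7-C6 has covered 23% of the way to its product bond order. Turning to the endo form of the C2-C6 pairing, C2-C6 has covered 29% of the way to its product bond order at the transition state of path 3, and C7-C8 has covered 42% of the way to its product bond order. In its exo form, C2-C6 has covered 30% of the way to its product bond order at the transition state of path 4, and C7-C8 has covered 42% of the way to its product bond order.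

Now the energies. Unless something else is named, an energy here is an electronic energy at ωB97M-V/def2-TZVP on geometries from B3LYP-D3(BJ)/def2-SVP in the gas phase, and a barrier is counted from the separated molecules. For the four transition states, in rising order of the barrier in electronic energy above the separated molecules at ωB97M-V/def2-TZVP//B3LYP-D3(BJ)/def2-SVP in the gas phase: path 1, 15.5 kcal/mol; path 2, 16.7 kcal/mol, and path 3, 17.2 kcal/mol, about the same; path 4, 18.4 kcal/mol.

Path 1 is favoured over path 2, of the paths computed, and the barrier in electronic energy above the separated molecules at ωB97M-V/def2-TZVP//B3LYP-D3(BJ)/def2-SVP in the gas phase of path 1 lies 1.2 kcal/mol below that of path 2. Across the two pairings, the barrier in electronic energy above the separated molecules at ωB97M-V/def2-TZVP//B3LYP-D3(BJ)/def2-SVP in the gas phase of path 3 lies 1.7 kcal/mol above that of path 1. For the exo form of the C2-C6 pairing, the barrier in electronic energy above the separated molecules at ωB97M-V/def2-TZVP//B3LYP-D3(BJ)/def2-SVP in the gas phase of path 4 lies 2.9 kcal/mol above that of path 1. For the four products, in rising order of the reaction energy in electronic energy between the separate, relaxed molecules of the two sides at ωB97M-V/def2-TZVP//B3LYP-D3(BJ)/def2-SVP in the gas phase: path 2, -46.1 kcal/mol, and path 3, -45.9 kcal/mol, and path 4, -45.8 kcal/mol, and path 1, -45.5 kcal/mol, about the same.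

What do the transition states show side by side? As for their position on the path, the transition state is early in all four paths. Which new bond has come further in the C2-C8 pairing? In the endo form, at the transition state of path 1, C2-C8 is further along than C7-C6, and in the exo form, at the transition state of path 2, C7-C6 is less advanced than C2-C8.

What charges do C6 and C8 carry? The endo form of the C2-C8 pairing has C6 with a charge of -0.23 e at the transition state of path 1 and C8 with a charge of -0.23 e. Its exo form has C6 with a charge of -0.23 e at the transition state of path 2 and C8 with a charge of -0.23 e. The endo form of the C2-C6 pairing has C6 with a charge of -0.19 e at the transition state of path 3 and C8 with a charge of -0.26 e. Its exo form has C6 with a charge of -0.20 e at the transition state of path 4 and C8 with a charge of -0.25 e.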